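The 2-furyl member is `C[C:9]([O:6][C@H:3](c1ccco1)[CH:4]=[CH2:7])=[CH2:5]>>C[C:9](=[O:6])[CH2:5][CH2:7]/[CH:4]=[CH:3]/c1ccco1`, and the tert-butyl member is `CC(C)(C)[C@H:3]([CH:4]=[CH2:7])[O:6][C:9](C)=[CH2:5]>>CC(C)(C)/[CH:3]=[CH:4]/[CH2:7][CH2:5][C:9](C)=[O:6]`.

The two reactions shown share their class: either one, taken from left to right as drawn, is a Claisen-type [3,3]-sigmatropic rearrangement of an allyl vinyl or allyl aryl ether, sulfide or amine.

The one change between the two structures is the group on C3: a 2-furyl group in the 2-furyl member, a tert-butyl group in the tert-butyl member. On the left-hand side of each reaction stands an ether. O6 links C3 to C9. C9 carries a methyl group and a double bond to the methylene end C5, and C3 carries C4, which is double-bonded to the methylene end C7. On the right-hand side stands an open-chain ketone with C9 as its carbonyl carbon and O6 as its oxygen, and a chain runs from C9 through C5 and C7 to C4, with a trans double bond from C4 to C3. The same bonds change in both members. The right-hand side has a new bond, C5-C7, which forms, and it has lost O6-C3, which breaks. C9-O6 rises to a double bond and C3-C4 rises to a double bond, while C5-C9 drops to a single bond and C4-C7 drops to a single bond. The changed group sits on C3 itself on each side: on the left beside O6 and C4, on the right at one end of the new double bond.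

One definition serves both members: right-hand side less left-hand side, taken between the reactant and the product, each at its lowest located minimum; lower means further towards the negative; at 1.0 kcal/mol or less apart, two reaction energies are too close to call; neither the kind of energy nor the level changes: each number is an electronic reaction energy at B3LYP-D3(BJ)/def2-SVP; in the solvent model no structure is relaxed again: reactants and products stand as optimised in the gas phase.

Taken in the gas phase, the reaction energy is -27.4 kcal/mol in the 2-furyl member's case and -19.0 kcal/mol in the tert-butyl member's: a difference of 8.4 kcal/mol, and the 2-furyl member lies lower.

The reaction energies in a conductor-like polarizable continuum model of toluene are -28.5 kcal/mol (the 2-furyl member) and -20.0 kcal/mol (the tert-butyl member); the 2-furyl member's reaction energy is the lower of the two, by 8.5 kcal/mol.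

The difference, the tert-butyl member's reaction energy less the 2-furyl member's, is what a formal exchange would cost or give: the tert-butyl member's reaction forwards together with the 2-furyl member's backwards.

Between the gas phase and the conductor-like model of toluene the shifts in reaction energy are -1.1 kcal/mol for the 2-furyl member, -1.0 kcal/mol for the tert-butyl member; the difference was +8.4 kcal/mol and becomes +8.5 kcal/mol: a change of 0.1 kcal/mol.

In this class, where 1,477 pairs of 1,515 reactions are counted, this change of medium shifts a reaction energy by 0.6 kcal/mol and the difference within a pair by 0.3 kcal/mol, median sizes; in eight pairs out of ten the difference changes by at most 0.6 kcal/mol; a lower member is named in the gas phase in 1,083 pairs; in the conductor-like model of toluene that member stays lower in 1,015, gives way in none, and the call is too close in 68; this pair is part of that count.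

If a further pair from the class is to be judged, the difference in the conductor-like model of toluene can be put equal to the one in the gas phase, a rule that is off by 0.6 kcal/mol or less eight times out of ten; the ranking is kept in 1,015 of 1,083 ranked pairs; the 0.3 kcal/mol of a difference compares with 0.6 kcal/mol for a reaction energy on its own: at least double; the counts compare one setting with the other and give no verdict on the continuum model.

Held against that rule, this pair's difference changes by 0.1 kcal/mol, within the rule's 0.6 kcal/mol; the 2-furyl member stays the lower member, in the gas phase and in the conductor-like model of toluene.

How often such an estimate holds was counted on some computed cases of the class; for further cases it may hold less often.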